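At the reactant end of the path, before any bond has started to change, there are two separate molecules: the nitrile ylide `[CH:7]#[N+:5][CH2-:1]` and the alkene `C[C:6]([N+](=O)[O-])=[CH2:9]`. The reaction as drawn, with labels on its reacting atoms, is `[CH:7]#[N+:5][CH2-:1].C[C:6]([N+](=O)[O-])=[CH2:9]>>C[C@:6]1([N+](=O)[O-])[CH:7]=[N:5][CH2:1][CH2:9]1`. As drawn, from left to right, this step is a 1,3-dipolar cycloaddition of a nitrile ylide to an alkene.

The ylide is a chain of three heavy atoms. C7 carries one hydrogen and is triply bonded to N5, which bears a formal positive charge. N5 is singly bonded to C1, a methylene carbon with a formal negative charge. Neither end of this chain carries any group beyond its hydrogens, so all the substitution of the step lies on the other molecule. There the double bond is C6-C9. C9 is a bare methylene end, with two hydrogens and no other group. C6 is the substituted end: it carries a methyl group and the nitrogen of a nitro group, so both substituents of the alkene sit on one and the same carbon.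

Two new bonds are needed, and each joins an end of the chain to an end of the alkene. C7-C6 forms, linking the carbon with one hydrogen to the carbon with the methyl and nitro groups. C1-C9 forms, linking the two methylene carbons. In the same step C6-C9 drops to a single bond, and C7-N5 drops from a triple to a double bond. N5-C1 is drawn as a single bond on both sides of the arrow. Every atom of the two reactants reappears in the product.

The product `C[C@:6]1([N+](=O)[O-])[CH:7]=[N:5][CH2:1][CH2:9]1` holds a five-membered ring. Going round it, C6 is joined to C7, C7 to N5, N5 to C1, C1 to C9, and C9 back to C6. The ring holds one carbon-nitrogen double bond, and the hydrogen of C7 stays on that carbon. The formal charges drawn on N5 and C1 have gone, and the only formal charges left are those of the nitro group. C6 is now a ring carbon with four different neighbours, the methyl group, the nitro group, C7 and C9, and it is drawn with one defined configuration.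

Energies are electronic, at B3LYP-D3(BJ)/def2-SVP in the gas phase, counted from the complex of the two partners; how far a bond has come means the share made of its change in Wiberg bond order between the path's two ends. The barrier comes to 6.0 kcal/mol, the reaction energy to -63.2 kcal/mol. The saddle point has C7-C6 at 2.48 Å (bond order 0.18) and C1-C9 at 2.38 Å (bond order 0.27). There the two forming bonds have come 23% of their way on the mean; in its class, 166 steps computed alike, the median is 23% and eight of ten lie between 17% and 27%: this step lies inside that span. Up to a reaction energy of -61.9 kcal/mol, their median, these steps make up the more downhill half, with saddle points at a median of 22%; the other half at 24%: in this class the bonds have come less far at the saddle points of the more downhill steps; this step is of the more downhill half. Three classes computed alike, in the order of their median reaction energies, each with that median and with the median of how far the bonds have come at its saddle points: this step's own class, 166 steps: -61.9 kcal/mol, 23%; 251 steps of the kind a [2+2] cycloaddition of two ketenes to a 4-alkylidene beta-lactone (the diketene type): -30.8 kcal/mol, 33%; 152 steps of the kind a [1,5]-sigmatropic shift of a silyl group around a cyclopentadiene ring: +1.4 kcal/mol, 51%. On a next step of this step's class allow for 6 points to either side of the class's median: eight of ten or more of its steps lie within that; less far the more downhill that next step is. For steps of this kind the more reliable ωB97M-V/def2-TZVP puts the reaction energy about 8 kcal/mol lower than B3LYP-D3(BJ)/def2-SVP does, which would make it about -71 kcal/mol for this step. At ωB97M-V/def2-TZVP the median reaction energy for this step's class would be about -70 kcal/mol in place of -61.9 kcal/mol.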